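Here is the step as you have it in front of you: `CC(=O)/[CH:9]=[N+:1](/C)[O-:2].C[C:5]([N+](=O)[O-])=[CH2:8]>>CC(=O)[C@@H:9]1[N:1](C)[O:2][C@@:5](C)([N+](=O)[O-])[CH2:8]1`. The step drawn here, read from left to right, is a 1,3-dipolar cycloaddition of a nitrone to an alkene. What sits at the reacting atoms? In the nitrone, C9 carries an acetyl group and one hydrogen, and N1 carries a methyl group beside its formal positive charge. O2 has no further substituent and holds the formal negative charge. And the alkene? C5 bears a methyl group and a nitro group, while C8 is a bare methylene end. Which bonds must change? Two bonds form: C9-C8 joins the nitrone carbon to the methylene end, and O2-C5 joins the nitrone oxygen to the substituted alkene carbon. C9-N1 drops to a single bond, and C8-C5 drops to a single bond. What of the formal charges on N1 and O2? The product as drawn has none on either atom, and N1, O2, C5, C8 and C9 stand in a five-membered ring, with C9 and C5 as stereocentres. The transition state of the calculation is endo, the reference group being the nitro group, and s-trans at the carbonyl group on C9. A solvent model enters by single points alone, on the geometries optimised in the gas phase; every barrier here is an electronic energy at B3LYP-D3(BJ)/def2-SVP; every barrier is taken from the separated molecules. For this step a barrier of 5.5 kcal/mol in a conductor-like polarizable continuum model of acetonitrile stands beside one of 4.7 kcal/mol in the SMD (solvation model based on density) continuum model of acetonitrile: a change of -0.8 kcal/mol. With 513 steps of this class counted, this change of model moves the barrier by -0.6 kcal/mol in the median; -1.0 kcal/mol to -0.1 kcal/mol covers eight of ten steps; this step, itself counted, lies within that span. Turning to a further step of this class, the estimate of the barrier in the SMD model of acetonitrile is the value in the conductor-like model of acetonitrile less 0.6 kcal/mol, the margin being 0.5 kcal/mol (so far does the span reach from its median); such a margin leaves each model's own error aside; at 0.5 kcal/mol the margin is over half of the median's 0.6 kcal/mol: the rule says which way the barrier shifts rather than how far. Taking this step as the case, 5.5 kcal/mol less 0.6 kcal/mol is 4.9 kcal/mol; the barrier computed in the SMD model of acetonitrile is 4.7 kcal/mol, and that leaves 0.2 kcal/mol, inside the margin; the barrier in the conductor-like model of acetonitrile, left as it is, lies 0.8 kcal/mol from the value computed in the SMD model of acetonitrile.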